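The trifluoromethyl member is drawn as `CC[N-:7]/[N+:9](C)=[N:4]/C.FC(F)(F)[C:1]#[CH:3]>>CC[N:7]1[N:9](C)[N:4](C)[C:1](C(F)(F)F)=[CH:3]1`, the bromo member as `CC[N-:7]/[N+:9](C)=[N:4]/C.Br[C:1]#[CH:3]>>CC[N:7]1[N:9](C)[N:4](C)[C:1](Br)=[CH:3]1`. The two reactions shown share their class: either one, taken from left to right as drawn, is a 1,3-dipolar cycloaddition of an azimine to an alkyne.

One group separates the two members: C1 of the alkyne carries a trifluoromethyl group in the trifluoromethyl member and a bromo group in the bromo member. On the left-hand side of each reaction stand two separate molecules. One is the azimine, a chain of N7, N9 and N4 with an ethyl group on N7 and methyl groups on N9 and N4, a formal negative charge on N7, a formal positive charge on N9 and a double bond N4-N9. The other is the terminal alkyne, with C1 triple-bonded to C3 and a hydrogen on C3. On the right-hand side of each stands one neutral molecule, a five-membered ring of N7, N9, N4, C1 and C3. It has two bonds that the left-hand side lacks: N4-C1 forms and N7-C3 forms. N4-N9 drops to a single bond, C1-C3 is drawn as a double bond, and the two formal charges are gone. No bond is lost outright. The changed group sits directly on C1 on both sides: on the alkyne carbon at the triple bond, and on the ring carbon bonded to N4.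

Lower means more negative or less positive, and a lower member is named only where the two differ by more than 1.0 kcal/mol; what is compared throughout is the electronic reaction energy in the gas phase; structures are not part of the comparison: reactants and products are those optimised at B3LYP-D3(BJ)/def2-SVP for both levels; one definition serves both members: right-hand side less left-hand side, taken between the separate, relaxed molecules of the two sides. For the reaction energy at B3LYP-D3(BJ)/def2-SVP the calculation returns -62.0 kcal/mol for the trifluoromethyl member and -60.1 kcal/mol for the bromo member: a difference of 1.9 kcal/mol, and the trifluoromethyl member lies lower. At ωB97M-V/def2-TZVP the reaction energy of the trifluoromethyl member is -60.3 kcal/mol and that of the bromo member -59.7 kcal/mol: a difference of 0.6 kcal/mol, too close to call. Subtracting the trifluoromethyl member's reaction energy from the bromo member's gives the energy of a formal exchange: the bromo member's reaction forwards, the trifluoromethyl member's backwards. Between B3LYP-D3(BJ)/def2-SVP and ωB97M-V/def2-TZVP the shifts in reaction energy are +1.7 kcal/mol for the trifluoromethyl member, +0.4 kcal/mol for the bromo member; with its sign, the difference is +1.9 kcal/mol before and +0.6 kcal/mol after the change, 1.3 kcal/mol apart. Within the class (570 counted pairs from 377 reactions), 1.1 kcal/mol is the median size of a difference's change, 1.6 kcal/mol that of a reaction energy's shift; in eight pairs out of ten the change is 2.0 kcal/mol or less; ranking is possible at B3LYP-D3(BJ)/def2-SVP for 447 pairs: at ωB97M-V/def2-TZVP the ranking comes out the same in 417, opposite in 1, too close to call in 29; that count includes this pair. If the pair is a new one of this class, take the difference at ωB97M-V/def2-TZVP to be its value at B3LYP-D3(BJ)/def2-SVP: within 2.0 kcal/mol of that value eight times out of ten; in 417 of the 447 ranked pairs the lower member stays the same; one reaction energy alone shifts by 1.6 kcal/mol in the median, more than the 1.1 kcal/mol of a difference but short of double; the 2.0 kcal/mol reflects how the differences scatter, not how accurate either level is. Held against that rule, this pair's difference changes by 1.3 kcal/mol, within the rule's 2.0 kcal/mol; the ranking that can be given at B3LYP-D3(BJ)/def2-SVP, with the trifluoromethyl member lower, is too close to call at ωB97M-V/def2-TZVP.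

How often such an estimate holds was counted on some computed cases of the class; for further cases it may hold less often.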